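How high is the barrier for this step at rhodium? Turn to the drawing and you can begin to estimate it.

`[Rh+2:3]<-1<-2<-3<-4(<-[c]5([c]1(C)[c-]4(C)[c]3([c]52C)C)C)([O:1]C(=[O:5])C)<-[n:4]1c(-c2[cH:6]c(ccc2)F)ncc(c1CC(C)C)C(OCC)=O>>[Rh+2:3]<-1<-2<-3<-4<-5([c:6]6c(cccc6F)-c6[n:4]5c(c(C(OCC)=O)cn6)CC(C)C)(<-[O:1]=C(C)[OH:5])<-[c]5(C)[c]1([c]4([c-]2([c]53C)C)C)C`

What happens here is a carbon-hydrogen cleavage at rhodium in which a bound carboxylate takes the hydrogen. By the drawing, Rh3-C6 and H6-O5 form, and C6-H6 breaks. In the starting complex Rh3 bears pentamethylcyclopentadienyl and acetate. Acetate holds Rh3 through O1, O5 stays off the metal, and a pyrimidine ring lends N4 to Rh3. That pyrimidine carries a fluorinated aryl ring, with C6 between the carbon joined to the pyrimidine and the carbon bearing fluorine. A branched alkyl group stands beside N4, and an ethyl ester sits on the next ring carbon. In the end drawing the former H6 sits on O5, the acetic acid stays on Rh3 through O1, and C6 and N4 both hold Rh3 in one ring. At the start C6 touches Rh3, though the drawing shows no bond. The source of energies and structures is OrbMol v2 (a neural network potential).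

A forecaster was given a note on the starting form, the drawing and the kind of step, and no number. It reasoned that C6 already sat at Rh3, and that much of the cost of bringing the arene to the metal and displacing the other acetate arm had been paid, leaving mainly the stretching of C6-H6 while O5 swung in. It judged that the fluorine on the carbon next to C6 would make H6 more acidic and strengthen the new metal-aryl bond, lowering both the barrier and the reaction energy, and that the cationic metal would help by polarising the bond. Against this it set the branched alkyl group beside N4, which it thought would press on the methylated ring and hinder the metallacycle late in the path. It still expected the end to lie somewhat below the start, with acetic acid held through its carbonyl oxygen O1. For the saddle point it pictured a fairly synchronous motion, with the bond between Rh3 and C6 almost formed and the proton roughly midway to O5.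

Now turn to the calculation. The complex is a singly charged cation, computed without a counterion. OrbMol v2 aims to copy ωB97M-V/def2-TZVPD; a small network trained at this level on similar steps corrected the electronic energies. Zero-point energy is left out of the electronic energies, and a hydrogen moves in this step. What, then, does the step cost? Gas-phase electronic energy is meant, counted from the first minimum. You climb a 3.8 kcal/mol barrier. The path began from a single initial conformer. The barrier counts from the form with one free carboxylate arm, not from the chelate. On the barrier the forecaster offered 9.0 kcal/mol, which is 5.2 kcal/mol too high. The second minimum sits 13.5 kcal/mol below the first. The profile also holds a return barrier of 17.3 kcal/mol. On end minus start the forecaster said -3.0 kcal/mol, which is 10.5 kcal/mol too high.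

How far has the carbon travelled towards the metal? Rh3-C6 goes from 2.50 Å in the reactant form to 2.23 Å in the transition structure and to 2.03 Å in the product form. The guess of 2.19 Å for Rh3-C6 in the transition structure came out 0.04 Å too short. And the hydrogen? C6-H6 is 1.10 Å in the reactant form and 1.28 Å at the saddle. H6-O5 passes from 1.37 Å at the saddle point to 0.98 Å in the product form. The forecast of 1.33 Å for C6-H6 at the saddle point came out 0.05 Å too long. The angle C6-H6-O5 measures 168° in the transition structure. What about the ligands that stay on Rh3? Rh3-N4 is 2.17 Å in the reactant form, 2.15 Å at the transition state and 2.14 Å in the product form. At the saddle point Rh3-O1 reads 2.10 Å; it is 2.05 Å in the reactant form and 2.17 Å in the product form. And the angles at the metal? At the saddle point the angle N4-Rh3-C6 is 76°, in the product form 78°. The angle O1-Rh3-C6 is 99° at the saddle.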